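What did the forecaster make of the two reactants, `C/[CH:3]=[CH:4]/O` and `C[NH:2][CH:1]=O`? The forecaster thought of a four-centre addition of an amide bond across the double bond of the enol. The forecaster reasoned that such an addition should be electronically disfavoured. It reasoned that the transition state would have to be strongly polarised to be reachable at all.

Which bonds change? In the product `C[C@H:3]([C@@H:4](O)[CH:1]=O)[NH:2]C` the bonds C1-C4 and N2-C3 are new bonds. The bond N2-C1 of the reactant is lost. The bond C4-C3, drawn double in the enol, drops to a single bond. The four labelled atoms make up a ring of four at the saddle point.

What polarity did the forecaster see? The forecaster argued that the available polarity would be mismatched. In the forecaster's view the enol should be nucleophilic at the carbon remote from the hydroxyl group, and it reasoned that this carbon would have to bond to nitrogen. The forecaster held that the electrophilic formyl carbon would have to bond to the oxygen-bearing carbon, which it thought to carry partial positive character.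

What else was expected to cost energy? The forecaster reasoned that the breaking amide bond should be stiffened by delocalisation of the nitrogen lone pair into the carbonyl group. It expected that breaking it would cost a good deal while the new bonds repaid nothing yet. The two methyl groups were expected to matter only slightly. From these three reasons the forecaster expected a high barrier.

Where did the forecaster put the transition state? The forecaster thought that the product should lie below the reactants. It weighed this against the strongly distorted four-centre geometry that it expected, and it guessed a central transition state. The forecaster pictured C1-C4 as still distant from a full bond, and it pictured N2-C1 as stretched beyond its reactant length yet unbroken.

What does the geometry of the saddle point look like? The calculation gives C1-C4 at 1.80 Å and N2-C3 at 2.12 Å and N2-C1 at 1.54 Å at the transition state.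

How far has each bond come? For what follows, by bond order is meant the Wiberg bond order in the IAO basis, by charge the IAO charge, at B3LYP-D3(BJ)/def2-SVP on the data set's geometries. The calculation finds that C1-C4 has made 62% of its change in bond order at the transition state, that N2-C3 has made 35% of its change in bond order, and that N2-C1 has made 40% of its change in bond order. On the average of the three: the three forming and breaking bonds have made 46% of their change in bond order on average. For the former double bond the calculation gives a bond order of 1.23 for C4-C3.

How high is the barrier? On the convention: the level is B3LYP-D3/TZVP in the gas phase and the energies are given in electronic energy, unless something else is named; a barrier is counted from the separate reactants, each as the data set optimised it on its own. The energies are the RGD1 data set's own, at B3LYP-D3/TZVP; the set assigned the saddle point to this reaction with a trained classifier and reports no path followed from it at a DFT level; bond orders and charges are ours, at B3LYP-D3(BJ)/def2-SVP on the data set's geometries. The calculation gives a barrier of 49.7 kcal/mol in electronic energy at B3LYP-D3/TZVP in the gas phase (above the separate reactants, each as the data set optimised it on its own). For the two sides it gives a reaction energy of -1.1 kcal/mol in electronic energy at B3LYP-D3/TZVP in the gas phase (between the molecules of the two sides, each as the data set optimised it on its own). For the way back it gives a reverse barrier of 50.8 kcal/mol in electronic energy at B3LYP-D3/TZVP in the gas phase (above the product as the data set optimised it on its own).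

What became of the guesses? On the barrier: the blind forecast of 48.0 kcal/mol for the barrier in electronic energy at B3LYP-D3/TZVP in the gas phase (above the separate reactants, each as the data set optimised it on its own) came out 1.7 kcal/mol too low, which counts as a hit. On the position of the saddle point: the blind forecast that the transition state would be central holds: this is a central transition state. On the new carbon-carbon bond: the blind forecast of 2.10 Å for C1-C4 at the transition state came out 0.30 Å too long. On the amide bond: the forecast of 1.95 Å for N2-C1 came out 0.41 Å too long.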